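The bonds to be made are read off `[CH:8]#[N+:2][CH2-:3].COC(=O)c1ccc([C:6]#[CH:5])cc1>>COC(=O)c1ccc([C:6]2=[CH:5][CH:8]=[N:2][CH2:3]2)cc1`: C8-C5 and C3-C6, both new carbon-carbon bonds, and no bond is drawn as breaking. The step drawn here, read from left to right, is a 1,3-dipolar cycloaddition of a nitrile ylide to an alkyne.

The nitrile ylide is a chain of three heavy atoms, C8, N2 and C3. C8 bears one hydrogen and is joined to N2 by a triple bond. N2 carries the formal positive charge and is singly bonded to C3, a methylene end with the formal negative charge. In the alkyne partner, a triple bond joins C5, which bears the terminal hydrogen, to C6, which is attached to a benzene ring. That ring carries a methyl ester group para to C6. The pairing of the ends places the methylene carbon of the ylide on the aryl-bearing alkyne carbon, and the hydrogen-bearing ylide carbon on the terminal alkyne carbon.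

New in the product is a five-membered ring of C6, C5, C8, N2 and C3. It holds a carbon-carbon double bond between C5 and C6 and a carbon-nitrogen double bond between C8 and N2. C3 is now a ring methylene, C6 bears the aryl group, C5 and C8 each bear one hydrogen, and neither N2 nor C3 has a formal charge.

Counted from the separated molecules: electronic energies, gas phase, geometries from B3LYP-D3(BJ)/def2-SVP throughout. Between M06-2X/def2-TZVP and ωB97M-V/def2-TZVP this step's barrier moves by +0.1 kcal/mol: from 7.9 kcal/mol to 8.0 kcal/mol. The 143 steps of its class computed alike show -0.4 kcal/mol in the median for that change, eight of ten between -0.7 kcal/mol and 0.0 kcal/mol: this step lies over the upper end of that span. A small median move, -0.4 kcal/mol: the allowance is what to mind; what carries over to a next step computed alike is the barrier at M06-2X/def2-TZVP plus the class's median, with an allowance of 0.4 kcal/mol, as an estimate of the barrier at ωB97M-V/def2-TZVP: of the steps counted, eight of ten or more bear that out. If nothing is added, this step's barrier at M06-2X/def2-TZVP is 0.1 kcal/mol off the one at ωB97M-V/def2-TZVP; with the median added the sum reads 7.5 kcal/mol and misses by 0.5 kcal/mol: outside the allowance; here the barrier at M06-2X/def2-TZVP taken as it is lies nearer than the sum. This step is one of the 143 steps counted.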